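Start with what sits on the reacting atoms in the structures as drawn: `CCO[C:8](=[O:3])[C@H:6](C)[Si:1](C)(C)C>>CCO/[C:8]([O:3][Si:1](C)(C)C)=[CH:6]/C`. As drawn, from left to right, this step is a 1,3-shift of a silyl group from carbon to oxygen.

What is the molecule on the left? It is the ethyl ester of propanoic acid, with a trimethylsilyl group on the carbon next to the ester carbon. Take C6, the carbon that bears the silyl group. It carries four different groups: a hydrogen, a methyl group, the silicon Si1 and the ester carbon C8. The drawing gives it a defined configuration, so C6 is a stereocentre. Si1 bears three methyl groups as well as C6. C8 bears the ethoxy group through a single bond to its oxygen, and it has a double bond to the carbonyl oxygen O3.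

How are silicon and O3 connected on the left? Through a chain of three bonds, running from Si1 to C6, from C6 to C8 and from C8 to O3.

Which bonds change? Si1-O3 forms. Si1-C6 breaks. C6-C8 rises to a double bond. C8-O3 drops to a single bond. The ethoxy group, the hydrogen and methyl group on C6, and the three methyl groups on silicon all keep their bonds.

What is new on the right? The molecule is now a silyl ketene acetal. C8 bears two oxygens, the ethoxy oxygen and the silylated O3, and it is joined to C6 by a double bond. C6 has stopped being a stereocentre, and as drawn the ethoxy oxygen and the methyl group stand on opposite sides of that double bond.

Counted from the reactant at its lowest located minimum: electronic energies, gas phase, geometries from B3LYP-D3(BJ)/def2-SVP throughout. This step's barrier reads 43.0 kcal/mol at B3LYP-D3(BJ)/def2-SVP and 39.5 kcal/mol at ωB97M-V/def2-TZVP, a move by -3.5 kcal/mol. That move has a median of -3.5 kcal/mol in its class (118 steps computed alike) and runs from -4.1 kcal/mol to -2.7 kcal/mol in eight of ten: this step lies inside that span. A next step of this class computed alike: its barrier at B3LYP-D3(BJ)/def2-SVP plus the class's median, give or take 0.8 kcal/mol, is what to expect at ωB97M-V/def2-TZVP: it held in eight of ten or more of these steps. For this step too the sum came within the allowance: 39.5 kcal/mol, 0.0 kcal/mol from its barrier at ωB97M-V/def2-TZVP; without the median added the miss is 3.5 kcal/mol; this step is one of the 118 steps counted.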